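The methyl member: `C[N:1]=[N+:3]=[N-:6].C/[CH:8]=[CH:2]/C>>C[N:1]1[N:3]=[N:6][C@@H:2](C)[C@@H:8]1C`. The nitro member: `C[N:1]=[N+:3]=[N-:6].C/[CH:8]=[CH:2]/[N+](=O)[O-]>>C[N:1]1[N:3]=[N:6][C@@H:2]([N+](=O)[O-])[C@@H:8]1C`. As drawn, from left to right, either reaction is a 1,3-dipolar cycloaddition of an azide to an alkene.

One group separates the two drawings: C2 of the alkene carries a methyl group in the methyl member and a nitro group in the nitro member. Everything else is shared. The azide in both is methyl azide, a chain of three nitrogens, N1, N3 and N6, with the methyl group on N1, a formal plus charge on N3 and a formal minus charge on N6. The alkene in both is trans and has a methyl group on C8, which makes the partner trans-butene in the methyl member and a trans nitropropene in the nitro member.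

In both reactions two bonds form: N1-C8 and N6-C2. The double bond C8-C2 drops to a single bond, and N1-N3 drops to a single bond. Nothing is drawn as breaking. The varied group stands directly on a reacting atom, C2, the carbon that takes the new bond from N6. Each product is a triazoline, a ring of five atoms: N1, N3, N6, C2 and C8. The ring has its double bond between N3 and N6, and methyl groups on N1 and C8. C2 of the ring bears the methyl group in one product and the nitro group in the other.

The numbers compared are electronic energies at B3LYP-D3(BJ)/def2-SVP; the geometries come from the gas phase for both media; no lower barrier is named where the two lie within 1.0 kcal/mol; for either member a barrier is the height above the separated molecules. In the gas phase one finds a barrier of 15.0 kcal/mol for the methyl member and of 10.4 kcal/mol for the nitro member, a gap of 4.6 kcal/mol with the nitro member as the lower. In a conductor-like polarizable continuum model of toluene the calculation gives 15.7 kcal/mol for the methyl member and 11.0 kcal/mol for the nitro member; the nitro member's is the lower by 4.7 kcal/mol. Set against the gas phase, the conductor-like model of toluene moves the methyl member's barrier by +0.7 kcal/mol and the nitro member's by +0.6 kcal/mol; the gap between the two, counted as the nitro member's barrier less the methyl member's, changes from -4.6 kcal/mol to -4.7 kcal/mol, by 0.1 kcal/mol. For the 837 pairs counted in this class, which 758 reactions make up, the same change of medium moves a barrier by 0.8 kcal/mol in the median and a pair's gap by 0.3 kcal/mol, sizes without sign; eight of ten gaps move by 0.6 kcal/mol or less; of the 487 pairs with a called gap in the gas phase the order is the same in the conductor-like model of toluene for 440, the other way round for none and too close to call for 47; the class's count takes in this pair too. With a further pair of the class in view, take the gap in the gas phase as the estimate of the gap in the conductor-like model of toluene, usually to within 0.6 kcal/mol; a single barrier is another matter: its median move, 0.8 kcal/mol, is at least twice the gap's, 0.3 kcal/mol; these numbers are on the change of medium alone, not on how true the continuum model is. The gap of this pair moves by 0.1 kcal/mol, which lies within the 0.6 kcal/mol that covers eight cases of ten; the pair's order holds: the nitro member has the lower barrier in the gas phase and in the conductor-like model of toluene.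

How often such an estimate holds was counted on some computed cases of the class; for further cases it may hold less often.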